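`[CH:4]#[N+:8][NH-:7].C[C:1](C)=[CH:6]C#N`

Two methyl groups sit on C1 of the alkene `C[C:1](C)=[CH:6]C#N` and a cyano group on its C6, while the nitrile imine `[CH:4]#[N+:8][NH-:7]` has one hydrogen on each of its ends, C4 and N7. The reaction as drawn is `[CH:4]#[N+:8][NH-:7].C[C:1](C)=[CH:6]C#N>>C[C:1]1(C)[NH:7][N:8]=[CH:4][C@H:6]1C#N`. The step drawn here, read from left to right, is a 1,3-dipolar cycloaddition of a nitrile imine to an alkene. In the nitrile imine, C4 is triply bonded to N8, which bears a formal positive charge, and N7 bears a formal negative charge. C4-C6 forms, joining the carbon end to the alkene carbon with the cyano group, and N7-C1 forms, joining the nitrogen end to the carbon with the two methyl groups. C6-C1 drops to a single bond, and C4-N8 drops to a double bond. The product `C[C:1]1(C)[NH:7][N:8]=[CH:4][C@H:6]1C#N` is a five-membered ring of C1, N7, N8, C4 and C6 with no formal charges, and C6 is drawn as a stereocentre of one configuration. Every structure stays as optimised in the gas phase; a solvent model changes the energy alone; each barrier stands above the separated molecules; all barriers rest on electronic energies from B3LYP-D3(BJ)/def2-SVP. For this step the calculation gives a barrier of 5.4 kcal/mol in the gas phase and of 7.4 kcal/mol in a conductor-like polarizable continuum model of acetonitrile: a change of +2.0 kcal/mol. Looking at all 217 counted steps of this class, the shift of the barrier has +2.2 kcal/mol as its median and +1.4 kcal/mol to +3.0 kcal/mol as the span of eight in ten; this step is one of the counted; it lies within that span. For a further step that belongs to this class, to get the barrier in the conductor-like model of acetonitrile, add 2.2 kcal/mol to the one in the gas phase; the margin that goes with the estimate is 0.8 kcal/mol, the span's greatest distance from the median; the margin is as wide as the shift scatters in the class and says nothing of a model's accuracy. On the present step 5.4 kcal/mol plus 2.2 kcal/mol comes out at 7.6 kcal/mol; the calculation in the conductor-like model of acetonitrile gives 7.4 kcal/mol, and that leaves 0.2 kcal/mol, inside the margin; without the 2.2 kcal/mol of the rule the gap is 2.0 kcal/mol.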